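What is the barrier of the step `CC[C:7]#[N+:9][N-:5]/[CH:1]=[CH:2]/C>>CC[C:7]1=[N:9][N:5]=[CH:1][C@H:2]1C`, and which numbers can stand under that name? The one bond to be made is C7-C2, and it closes a ring; none is lost outright. Around it the drawn bonds rearrange: C7-N9 drops to a double bond, C1-C2 drops to a single bond, and N5-C1 rises to a double bond. The drawn product holds a five-membered ring. C7 bears an ethyl group and C2 a methyl group. The reactant carries a formal positive charge on N9 and a formal negative charge on N5; the product carries none. As drawn, from left to right, this step is a 1,5-electrocyclisation of an N-vinyl nitrile imine.

How high does the saddle point lie over the reactant? Does that height stay put when the kind of energy changes? Does it stay put when the count starts from another point?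

Here the level is ωB97M-V/def2-TZVP//B3LYP-D3(BJ)/def2-SVP in the gas phase, energies are told in electronic energy and a barrier is measured from the reactant at its lowest located minimum, save where something else is named. The step carries a barrier of 13.7 kcal/mol above the reactant at its lowest located minimum, in electronic energy at ωB97M-V/def2-TZVP//B3LYP-D3(BJ)/def2-SVP in the gas phase. With the zero-point term included, the step shows a barrier of 13.1 kcal/mol above the reactant at its lowest located minimum, in electronic energy with zero-point energy at ωB97M-V/def2-TZVP//B3LYP-D3(BJ)/def2-SVP in the gas phase. The enthalpy count comes to a barrier of 12.4 kcal/mol above the reactant at its lowest located minimum, in enthalpy at ωB97M-V/def2-TZVP//B3LYP-D3(BJ)/def2-SVP in the gas phase. For free energy with purely harmonic vibrations, the calculation finds a barrier of 14.2 kcal/mol above the reactant at its lowest located minimum, in free energy (harmonic, 1 atm) at ωB97M-V/def2-TZVP//B3LYP-D3(BJ)/def2-SVP in the gas phase.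

The treatment of low modes after Grimme places each vibration's entropy between that of a harmonic oscillator and that of a free rotor, the closer to the rotor the softer the vibration, while zero-point energy and enthalpy stay harmonic. With that treatment the step has a barrier of 13.9 kcal/mol above the reactant at its lowest located minimum, in free energy (low modes after Grimme, 1 atm) at ωB97M-V/def2-TZVP//B3LYP-D3(BJ)/def2-SVP in the gas phase. The standard state is the remaining choice. The harmonic treatment at the other standard state yields a barrier of 14.2 kcal/mol above the reactant at its lowest located minimum, in free energy (harmonic, 1 M) at ωB97M-V/def2-TZVP//B3LYP-D3(BJ)/def2-SVP in the gas phase. The treatment of low modes at that state yields a barrier of 13.9 kcal/mol above the reactant at its lowest located minimum, in free energy (low modes after Grimme, 1 M) at ωB97M-V/def2-TZVP//B3LYP-D3(BJ)/def2-SVP in the gas phase.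

One molecule reacts here, with no partner to separate from. Two zeros remain: the lowest minimum of the reactant, used so far, and the minimum that the path itself starts from. The second zero gives a barrier of 14.0 kcal/mol above the minimum at the reactant end of the path, in electronic energy at ωB97M-V/def2-TZVP//B3LYP-D3(BJ)/def2-SVP in the gas phase.

Where does the step lead? The step shows a reaction energy that comes to -48.1 kcal/mol between the minima at the two ends of the path, in electronic energy at ωB97M-V/def2-TZVP//B3LYP-D3(BJ)/def2-SVP in the gas phase. It also shows a reaction energy that comes to -35.9 kcal/mol between the minima at the two ends of the path, in electronic energy at B3LYP-D3(BJ)/def2-SVP in the gas phase.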